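Which bonds have to be made and which have to be lost in `CC(=O)/[CH:3]=[N+:5](/C)[O-:7].COC(=O)C[C:1]#[C:6]C>>COC(=O)C[C:1]1=[C:6](C)[C@H:3](C(C)=O)[N:5](C)[O:7]1`? Two bonds form, C3-C6 and O7-C1, and they close a ring of five atoms: C1, C6, C3, N5 and O7. C3-N5 drops to a single bond. The triple bond C6-C1 ends as a double bond in the ring. As drawn, from left to right, this step is a 1,3-dipolar cycloaddition of a nitrone to an alkyne. The acetyl group stays on C3, the methyl groups stay on N5 and C6, and the methylene carrying the ester group stays on C1.

A sceptic now has to ask what one barrier for this step means. Energy of which kind? Counted from which zero? How far apart can the honest answers lie? The terms have to be fixed ahead of any figure: unless the sentence names something else, read every energy as electronic energy at ωB97M-V/def2-TZVP on geometries from B3LYP-D3(BJ)/def2-SVP in the gas phase and every barrier as measured from the separated molecules. On those terms the calculation finds a 9.7 kcal/mol barrier in electronic energy above the separated molecules at ωB97M-V/def2-TZVP//B3LYP-D3(BJ)/def2-SVP in the gas phase.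

That figure belongs to bare electronic energy. What does zero-point motion do to it? The step carries an 11.0 kcal/mol barrier in electronic energy with zero-point energy above the separated molecules at ωB97M-V/def2-TZVP//B3LYP-D3(BJ)/def2-SVP in the gas phase. And the enthalpy? The saddle point stands at a 10.2 kcal/mol barrier in enthalpy above the separated molecules at ωB97M-V/def2-TZVP//B3LYP-D3(BJ)/def2-SVP in the gas phase. And the free energy? The computed value is a 26.0 kcal/mol barrier in free energy (harmonic, 1 atm) above the separated molecules at ωB97M-V/def2-TZVP//B3LYP-D3(BJ)/def2-SVP in the gas phase.

Two choices inside that quantity still need checking. How are the low modes handled? One treatment yields a 25.8 kcal/mol barrier in free energy (low modes after Grimme, 1 atm) above the separated molecules at ωB97M-V/def2-TZVP//B3LYP-D3(BJ)/def2-SVP in the gas phase. Which standard state applies? A standard state says at which pressure or concentration every species is taken to stand when its free energy is counted, and for dissolved species that reference is a fixed concentration. Referred to a concentration, the count comes to a 24.1 kcal/mol barrier in free energy (harmonic, 1 M) above the separated molecules at ωB97M-V/def2-TZVP//B3LYP-D3(BJ)/def2-SVP in the gas phase. With the low-mode treatment as well, it comes to a 23.9 kcal/mol barrier in free energy (low modes after Grimme, 1 M) above the separated molecules at ωB97M-V/def2-TZVP//B3LYP-D3(BJ)/def2-SVP in the gas phase.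

The zero still stands open. A second starting point gives a 20.2 kcal/mol barrier in electronic energy above the complex of the two partners at ωB97M-V/def2-TZVP//B3LYP-D3(BJ)/def2-SVP in the gas phase. The same zero yields a 22.0 kcal/mol barrier in free energy (harmonic, 1 M) above the complex of the two partners at ωB97M-V/def2-TZVP//B3LYP-D3(BJ)/def2-SVP in the gas phase. How far apart do the two zeros lie? Counted from the complex of the two partners the barrier in electronic energy at B3LYP-D3(BJ)/def2-SVP in the gas phase is 14.6 kcal/mol higher than counted from the separated molecules. Keep basis-set superposition in mind: with a double-zeta basis, partners that sit close use each other's basis functions, so the complex and the saddle point both come out a few kcal/mol too low relative to the separated molecules.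

Where does the step lead? The ring closes with a -41.4 kcal/mol reaction energy in electronic energy between the minima at the two ends of the path at ωB97M-V/def2-TZVP//B3LYP-D3(BJ)/def2-SVP in the gas phase. The geometry level gives a -34.1 kcal/mol reaction energy in electronic energy between the minima at the two ends of the path at B3LYP-D3(BJ)/def2-SVP in the gas phase.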